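`CCC[S@@:8](=[O:6])[S:1][CH2:9]C`

A: Start from the ring of five atoms in which the bonds change: H9, C9, S1, S8 and O6, as drawn in `CCC[S@@:8](=[O:6])[S:1][CH2:9]C>>CCC[S:8][OH:6].C[CH:9]=[S:1]`.

B: Walk me round that ring. What is attached to it on the left?

A: S8 bears a propyl chain and the doubly bonded O6. S1 joins S8 to C9, and C9 carries a methyl group and H9.

B: And what has to change on the way to the right-hand side?

A: H9-O6 forms. H9-C9 breaks, and S1-S8 breaks. C9-S1 rises to a double bond, and S8-O6 drops to a single bond. The two products are the sulfenic acid `CCCSO` and the thiocarbonyl compound `CC=S`.

A: The step drawn here, read from left to right, is a syn elimination of a thiosulfinate over five centres, giving a thiocarbonyl compound and a sulfenic acid.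

B: Then the questions are open. How high is the barrier of this step? From which starting point is it counted? What happens to the number on the same geometries at other levels? Where does the step lead?

A: For the height, what follows is electronic energy at ωB97M-V/def2-TZVP on geometries from B3LYP-D3(BJ)/def2-SVP in the gas phase, with each barrier counted from the reactant at its lowest located minimum, wherever nothing else is named. The calculation gives the step a 27.9 kcal/mol barrier above the reactant at its lowest located minimum, in electronic energy at ωB97M-V/def2-TZVP//B3LYP-D3(BJ)/def2-SVP in the gas phase.

B: And from the minimum at the reactant end of the path?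

A: That count comes to a 28.1 kcal/mol barrier above the minimum at the reactant end of the path, in electronic energy at ωB97M-V/def2-TZVP//B3LYP-D3(BJ)/def2-SVP in the gas phase.

B: Now keep the structures and change the level. What does each one give?

A: Keeping the structures of the saddle point and of the minima on both sides as B3LYP-D3(BJ)/def2-SVP gave them, the barrier in electronic energy above the reactant at its lowest located minimum in the gas phase is 17.8 kcal/mol at B3LYP-D3(BJ)/def2-SVP, 21.1 kcal/mol at B3LYP/6-31G(d), 24.7 kcal/mol at B3LYP-D3(BJ)/def2-TZVP, 20.8 kcal/mol at ωB97X-D/def2-SVP and 27.9 kcal/mol at ωB97M-V/def2-TZVP.

B: Take them pair by pair against the level of the geometries.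

A: For the first pair, set against B3LYP-D3(BJ)/def2-SVP, B3LYP/6-31G(d)//B3LYP-D3(BJ)/def2-SVP raises the barrier, counted from the reactant at its lowest located minimum, by 3.3 kcal/mol; both barriers are in electronic energy in the gas phase. For the second pair, set against B3LYP-D3(BJ)/def2-SVP, ωB97X-D/def2-SVP//B3LYP-D3(BJ)/def2-SVP raises the barrier, counted from the reactant at its lowest located minimum, by 3.0 kcal/mol; both barriers are in electronic energy in the gas phase. For the third pair, set against B3LYP-D3(BJ)/def2-SVP, B3LYP-D3(BJ)/def2-TZVP//B3LYP-D3(BJ)/def2-SVP raises the barrier, counted from the reactant at its lowest located minimum, by 6.9 kcal/mol; both barriers are in electronic energy in the gas phase.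

B: Were continuum media tried on this barrier as well?

A: The calculation has four of them. To begin with, at B3LYP-D3(BJ)/def2-SVP, in electronic energy, a conductor-like polarizable continuum model of acetonitrile in place of the gas phase raises the barrier, counted from the reactant at its lowest located minimum, by 1.3 kcal/mol. Next, at B3LYP-D3(BJ)/def2-SVP, in electronic energy, the SMD (solvation model based on density) continuum model of acetonitrile in place of the gas phase moves the barrier, counted from the reactant at its lowest located minimum, by 0.5 kcal/mol: the two values count as about the same. Then, at B3LYP-D3(BJ)/def2-SVP, in electronic energy, a conductor-like polarizable continuum model of toluene in place of the gas phase moves the barrier, counted from the reactant at its lowest located minimum, by 0.7 kcal/mol: the two values count as about the same. Finally, at B3LYP-D3(BJ)/def2-SVP, in electronic energy, the SMD (solvation model based on density) continuum model of toluene in place of the gas phase moves the barrier, counted from the reactant at its lowest located minimum, by 0.1 kcal/mol: the two values count as about the same.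

B: Where does the step lead, then?

A: The step shows a 9.2 kcal/mol reaction energy between the minima at the two ends of the path, in electronic energy at B3LYP-D3(BJ)/def2-SVP in the gas phase. It also shows a 17.9 kcal/mol reaction energy between the minima at the two ends of the path, in electronic energy at ωB97M-V/def2-TZVP//B3LYP-D3(BJ)/def2-SVP in the gas phase.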